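`CC[C:6](=[CH2:4])[CH:5]=[O:2].C1C[CH:8]=[CH:7]O1`

Two new bonds have to be made, C4-C7 and O2-C8. The rest is a reshuffle of double bonds: C4-C6 drops to a single bond, C5-O2 drops to a single bond, C7-C8 drops to a single bond, and C6-C5 rises to a double bond. No atom leaves either molecule. Written out for the ethyl member, the whole change is `CC[C:6](=[CH2:4])[CH:5]=[O:2].C1C[CH:8]=[CH:7]O1>>CC[C:6]1=[CH:5][O:2][C@@H:8]2CCO[C@@H:7]2[CH2:4]1`.

Look at the two molecules in turn. One is an unsaturated aldehyde, and its chain of C4, C6, C5 and O2 carries two double bonds in a row. The other is the five-membered ring `[CH:8]1=[CH:7]OCC1`. Its double bond runs from C7 to C8, and C7 carries the ring oxygen. When C4 reaches C7 and O2 reaches C8, the reacting atoms O2, C5, C6, C4, C7 and C8 form a ring of six atoms at the transition state. The product of the ethyl member, `CCC1=CO[C@@H]2CCO[C@@H]2C1`, has a new six-membered ring fused onto the old five-membered one.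

One thing changes from member to member: the group on C6. The ethyl member carries a two-carbon chain there, `[CH2:4]=[C:6]([CH:5]=[O:2])CC`. The fluoro, bromo and chloro members each carry a halogen atom there: `[CH2:4]=[C:6](F)[CH:5]=[O:2]`, `[CH2:4]=[C:6](Br)[CH:5]=[O:2]` and `[CH2:4]=[C:6](Cl)[CH:5]=[O:2]`. That makes three halogens against one carbon group, while the five-membered ring stays the same in all four. C6 takes part in neither new bond, but it sits in the middle of the chain, bonded to both C4 and C5. C4 is its direct neighbour, and O2 lies two bonds away.

For a chemist choosing which of these to make, three questions are open. How high is the climb for each member? What else moves from member to member along with it? And how far have C4-C7 and O2-C8 come at the top?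

Start with the height of the climb. Barriers are counted from the separated molecules; unless something else is named they are given in electronic energy, in the gas phase, at ωB97M-V/def2-TZVP//B3LYP-D3(BJ)/def2-SVP. The members are compared by their endo transition states, and the exo ones are left out. The lowest barriers in electronic energy above the separated molecules at ωB97M-V/def2-TZVP//B3LYP-D3(BJ)/def2-SVP in the gas phase in the series are about the same: 24.9 kcal/mol for the bromo member and 25.0 kcal/mol for the chloro member. Next comes a 27.9 kcal/mol barrier in electronic energy above the separated molecules at ωB97M-V/def2-TZVP//B3LYP-D3(BJ)/def2-SVP in the gas phase for the fluoro member. Then there is a 28.9 kcal/mol barrier in electronic energy above the separated molecules at ωB97M-V/def2-TZVP//B3LYP-D3(BJ)/def2-SVP in the gas phase for the ethyl member. Across the four members the calculation spans a range of 4.0 kcal/mol between the lowest and the highest value of the barrier in electronic energy above the separated molecules at ωB97M-V/def2-TZVP//B3LYP-D3(BJ)/def2-SVP in the gas phase in the series.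

First among the other quantities comes the reaction energy. In rising order of the reaction energy in electronic energy between the separate, relaxed molecules of the two sides at ωB97M-V/def2-TZVP//B3LYP-D3(BJ)/def2-SVP in the gas phase: the bromo member, -31.8 kcal/mol, and the chloro member, -31.8 kcal/mol, about the same; the fluoro member, -29.5 kcal/mol, and the ethyl member, -28.5 kcal/mol, about the same. Does the reaction energy go along with the barrier here? Among the four members, in every pair that differs in both, the lower barrier in electronic energy above the separated molecules at ωB97M-V/def2-TZVP//B3LYP-D3(BJ)/def2-SVP in the gas phase goes with the lower reaction energy between the separate, relaxed molecules of the two sides.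

Next come the two forming bonds at the saddle point. The optimised structures have 2.03 Å for C4-C7 and 2.18 Å for O2-C8 at the transition state of the ethyl member, and 2.04 Å for C4-C7 and 2.16 Å for O2-C8 at the transition state of the fluoro member. The remaining two have 2.00 Å for C4-C7 and 2.23 Å for O2-C8 at the transition state of the bromo member, and 2.01 Å for C4-C7 and 2.21 Å for O2-C8 at the transition state of the chloro member. And the O2-C8 distance at the transition state? Among the four members, in every pair that differs in both, the lower barrier in electronic energy above the separated molecules at ωB97M-V/def2-TZVP//B3LYP-D3(BJ)/def2-SVP in the gas phase goes with the longer O2-C8 distance at the transition state; in one further pair the barrier differs though that distance does not.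

The last thing to look at is bond order. The bond orders are of Wiberg's kind, in the IAO basis, at B3LYP-D3(BJ)/def2-SVP. In the calculation, the transition state is early in all four members. Which of the two new bonds has come further at that point? At the transition state of the ethyl member, C4-C7 is further along than O2-C8. C4-C7 has made 46% of its change in bond order at the transition state of the ethyl member, and O2-C8 has made 30% of its change in bond order.

Now the fluoro member. C4-C7 has made 46% of its change in bond order at the transition state of the fluoro member, and O2-C8 has made 32% of its change in bond order.

The bromo and chloro members come next. At the transition state of the bromo member, O2-C8 is less advanced than C4-C7, and at the transition state of the chloro member, O2-C8 is less advanced than C4-C7. C4-C7 has made 47% of its change in bond order at the transition state of the bromo member, and O2-C8 has made 28% of its change in bond order. C4-C7 has made 47% of its change in bond order at the transition state of the chloro member, and O2-C8 has made 29% of its change in bond order.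

How evenly do the two bonds grow from member to member? The optimised structures come with a synchronicity of 0.80 at the transition state of the ethyl member and a synchronicity of 0.82 at the transition state of the fluoro member. Beside these stand a synchronicity of 0.74 at the transition state of the bromo member and a synchronicity of 0.77 at the transition state of the chloro member.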